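`C/[CH:2]=[CH:8]/CC#N.CC(C)[C:6](=[O:4])[O:1][OH:3]>>C[C@@H:2]1[C@@H:8](CC#N)[O:3]1.CC(C)[C:6]([OH:4])=[O:1]`

`C/[CH:2]=[CH:8]/CC#N.Clc1ccc([C:6](=[O:4])[O:1][OH:3])cc1>>C[C@@H:2]1[C@@H:8](CC#N)[O:3]1.Clc1ccc([C:6]([OH:4])=[O:1])cc1`

The pair shown is made of two reactions of a single class: from left to right as drawn, an epoxidation of an alkene by a peracid (the Prilezhaev reaction) each time.

The isopropyl member carries an isopropyl group on C6 where the 4-chlorophenyl member carries a 4-chlorophenyl group, and that is the one change between them. The left-hand side of each member holds two molecules. One is the alkene, the same in both members, with a double bond between C2 and C8, a methyl group on C2 and a cyanomethyl group on C8. The other is the peracid: C6 has a double bond to O4 and a single bond to O1, and the chain runs on from O1 through O3 to H3. The right-hand side holds an epoxide, a three-membered ring of C2, C8 and O3, and a carboxylic acid.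

In both members the right-hand side has the new bonds C2-O3, C8-O3 and H3-O4, and O3-H3 and O3-O1 are gone. C2-C8 drops to a single bond, O1-C6 rises to a double bond, and C6-O4 drops to a single bond.

The changed group is bonded directly to C6 on both sides, in the peracid on the left and in the carboxylic acid on the right. C6 is itself an atom whose bonds change. The isopropyl group is joined to C6 through its central carbon. The 4-chlorophenyl group is joined to C6 through the ring carbon opposite the one bearing chlorine. On each side the group stands in a separate molecule from C2 and C8.

Lower means more negative or less positive, and a lower member is named only where the two differ by more than 1.0 kcal/mol; the four numbers rest on the structures optimised at B3LYP-D3(BJ)/def2-SVP; one definition serves both members: right-hand side less left-hand side, taken between the separate, relaxed molecules of the two sides; neither the kind of energy nor the medium changes: each number is an electronic reaction energy in the gas phase.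

The reaction energies at B3LYP-D3(BJ)/def2-SVP are -49.4 kcal/mol (the isopropyl member) and -50.5 kcal/mol (the 4-chlorophenyl member): the 4-chlorophenyl member is lower in reaction energy by 1.1 kcal/mol.

At ωB97M-V/def2-TZVP the isopropyl member shows a reaction energy of -50.8 kcal/mol, the 4-chlorophenyl member one of -52.2 kcal/mol, so that the 4-chlorophenyl member lies 1.4 kcal/mol lower.

The difference, the 4-chlorophenyl member's reaction energy less the isopropyl member's, is what a formal exchange would cost or give: the 4-chlorophenyl member's reaction forwards together with the isopropyl member's backwards.

Between B3LYP-D3(BJ)/def2-SVP and ωB97M-V/def2-TZVP the shifts in reaction energy are -1.4 kcal/mol for the isopropyl member, -1.7 kcal/mol for the 4-chlorophenyl member; the difference between the two changes by 0.3 kcal/mol, from -1.1 kcal/mol to -1.4 kcal/mol.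

The count for this class covers 570 pairs built from 412 reactions: by size, reaction energies shift by 1.8 kcal/mol in the median and differences change by 0.2 kcal/mol; eight in ten differences change by no more than 0.5 kcal/mol; for the 314 pairs that can be ranked at B3LYP-D3(BJ)/def2-SVP, the ranking at ωB97M-V/def2-TZVP is the same in 289, reversed in none and too close to call in 25; this pair is part of that count.

Looking ahead to the next pair of this class, no correction is applied: the difference at B3LYP-D3(BJ)/def2-SVP is taken over at ωB97M-V/def2-TZVP, and eight times out of ten that misses by 0.5 kcal/mol or less; the lower member stays the lower in 289 of 314 pairs that can be ranked; one reaction energy alone shifts by 1.8 kcal/mol in the median, at least double the 0.2 kcal/mol of a difference; agreement between the two settings is counted; the accuracy of either level is a separate matter.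

For this pair the rule is off by 0.3 kcal/mol, a miss within the 0.5 kcal/mol that covers eight pairs in ten; the 4-chlorophenyl member stays the lower member, at B3LYP-D3(BJ)/def2-SVP and at ωB97M-V/def2-TZVP.

How often such an estimate holds was counted on some computed cases of the class; for further cases it may hold less often.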